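Bonds to make and break, labels on, straight from the drawn reaction: `Cl[C:5]#[N+:4][O-:7].CC(C)C(=O)[CH:3]=[CH2:1]>>CC(C)C(=O)[C@@H:3]1[O:7][N:4]=[C:5](Cl)[CH2:1]1`. The step drawn here, read from left to right, is a 1,3-dipolar cycloaddition of a nitrile oxide to an alkene. Two new bonds form, C5-C1 and O7-C3, and all atoms of both partners end up in the one product. The nitrile oxide, `[O-:7][N+:4]#[C:5]Cl`, is a short chain: chlorine on C5, a triple bond C5-N4, and O7 on N4, with a formal plus charge on N4 and a formal minus charge on O7. The alkene, `[CH2:1]=[CH:3]C(=O)C(C)C`, is isopropyl vinyl ketone: C1 is a methylene end, double-bonded to C3, and C3 carries one hydrogen and the carbonyl carbon, whose other side holds the isopropyl group. C5 attaches to the methylene end C1. O7 attaches to C3, the alkene carbon that bears the ketone. The triple bond C5-N4 becomes a double bond, and C1-C3 drops to a single bond. O7-N4 is drawn as a single bond on both sides of the arrow. The carbonyl and the isopropyl group stand on neither list of bonds. The product, `CC(C)C(=O)[C@H:3]1[CH2:1][C:5](Cl)=[N:4][O:7]1`, carries a new ring of five atoms and no formal charges; chlorine stays on C5, the ketone stays on C3, and C3 is now a stereocentre, drawn with one configuration. At the saddle point the reacting atoms C5, N4, O7, C3 and C1 form a ring of five atoms, and the ketone's carbonyl group there is s-cis to the reacting double bond C1-C3. Barriers from the complex of the two partners, in electronic energy, in the gas phase, on geometries optimised at B3LYP-D3(BJ)/def2-SVP. At B3LYP-D3(BJ)/def2-SVP the saddle point lies 0.1 kcal/mol below the separated molecules and above the complex to which they first bind, 7.8 kcal/mol below them: the barriers here count from that complex. Keep basis-set superposition in mind: with a double-zeta basis, partners that sit close use each other's basis functions, so the complex and the saddle point both come out a few kcal/mol too low relative to the separated molecules. The barrier of this step: 7.7 kcal/mol at B3LYP-D3(BJ)/def2-SVP; 10.9 kcal/mol at ωB97M-V/def2-TZVP; the move, +3.2 kcal/mol. Over 1,474 steps of the class, computed alike, that change has a median of +2.7 kcal/mol; its middle eight tenths run from +1.7 kcal/mol to +3.5 kcal/mol: this step lies inside that span. For a next step of this class computed alike: add the class's median to the barrier at B3LYP-D3(BJ)/def2-SVP and allow for 1.0 kcal/mol: in eight of ten or more of these steps the sum lay that near the barrier at ωB97M-V/def2-TZVP. On this step itself 7.7 kcal/mol with the median added gives 10.4 kcal/mol, 0.5 kcal/mol from the 10.9 kcal/mol at ωB97M-V/def2-TZVP: within that allowance; with nothing added the two barriers lie 3.2 kcal/mol apart; this step is one of the 1,474 steps counted.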